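`CC(C)/[CH:7]=[S+:2]/[O-:8].NC(=O)[CH:5]=[CH2:4]>>CC(C)[C@H:7]1[S:2][O:8][CH2:4][C@@H:5]1C(N)=O`

`CC(C)/[CH:7]=[S+:2]/[O-:8].C[CH:5]=[CH2:4]>>CC(C)[C@H:7]1[S:2][O:8][CH2:4][C@@H:5]1C`

As drawn, from left to right, either reaction is a 1,3-dipolar cycloaddition of a sulfine (a thiocarbonyl oxide) to an alkene.

A single group separates the two structures: the carbamoyl member has a carbamoyl group on C5, and the methyl member has a methyl group there. Both members start from the same sulfine, `CC(C)/[CH:7]=[S+:2]/[O-:8]`, in which C7 bears an isopropyl group and a hydrogen and is double-bonded to S2; S2 carries a formal positive charge and is bonded to O8, which carries a formal negative charge. The alkene is `[CH2:4]=[CH:5]C(N)=O` in the carbamoyl member and `[CH2:4]=[CH:5]C` in the methyl member; in each, C5 is the substituted carbon of the double bond and C4 is its methylene end. In both reactions two bonds form, C7-C5 and O8-C4, and none is drawn as breaking. C7-S2 drops to a single bond, and C5-C4 drops to a single bond. The changed group stands on C5, an atom that gains a bond in the reaction. The products, `CC(C)[C@H:7]1[S:2][O:8][CH2:4][C@@H:5]1C(N)=O` and `CC(C)[C@H:7]1[S:2][O:8][CH2:4][C@@H:5]1C`, are saturated rings of five atoms, running C7, S2, O8, C4, C5, with no formal charges; C7 keeps its isopropyl group, and C5 keeps the group that names its member.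

A barrier means, for both members, the height above the separated molecules; which barrier is the lower is said only for gaps over 1.0 kcal/mol; every barrier below is computed at B3LYP-D3(BJ)/def2-SVP in the gas phase; both kinds of energy are computed on one set of geometries, optimised at B3LYP-D3(BJ)/def2-SVP, with the harmonic frequencies from there; to get the zero-point-corrected energy, the harmonic vibrations' zero-point energy is added to the electronic energy.

In electronic energy, the carbamoyl member has a barrier of 5.2 kcal/mol and the methyl member one of 11.6 kcal/mol, a gap of 6.4 kcal/mol with the carbamoyl member as the lower.

In the zero-point-corrected energy the barrier is 6.8 kcal/mol for the carbamoyl member and 13.4 kcal/mol for the methyl member; the carbamoyl member's is the lower by 6.6 kcal/mol.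

The barriers move by +1.6 kcal/mol for the carbamoyl member and by +1.8 kcal/mol for the methyl member between electronic energy and the zero-point-corrected energy: the gap (the methyl member's barrier less the carbamoyl member's) goes from +6.4 kcal/mol to +6.6 kcal/mol and so moves by 0.2 kcal/mol.

Among 436 counted pairs that 356 reactions of the class form, by size, the median move is 1.5 kcal/mol for a barrier and 0.1 kcal/mol for a gap, and eight gaps of ten move by 0.3 kcal/mol or less; counted over the 297 pairs whose gap is called in electronic energy: the same order in the zero-point-corrected energy in 288, the other order in none, too close to call in 9; this pair is among those counted.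

For a further pair of this class, the gap in electronic energy stands for the gap in the zero-point-corrected energy, give or take 0.3 kcal/mol in eight cases of ten; against a gap's 0.1 kcal/mol, a barrier's own median move is 1.5 kcal/mol: twice as much or more; how true the harmonic treatment is lies outside these numbers.

Worked on this pair: a move of 0.2 kcal/mol, within the allowance of 0.3 kcal/mol; and the order stands: the lower barrier is the carbamoyl member's in electronic energy and in the zero-point-corrected energy.

How often such an estimate holds was counted on some computed cases of the class; for further cases it may hold less often.

The def2-SVP basis is too small for the bonds of oxidised sulfur. Outside that comparison, on the same geometries, the more reliable ωB97M-V/def2-TZVP gives electronic barriers of 17.0 kcal/mol for the carbamoyl member and 22.5 kcal/mol for the methyl member.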